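`[Pd+:6]<-1<-2([c:3]3cc4N([C@@H](CC)C(=Nc4cc3)S)C(=O)OC(C)=C)(<-[CH2:1]=[CH2:5]2)<-[P:2](C)(C)CCC[P:4]1(C)C`

I begin with the organic partner: an aryl group, a benzene ring fused to a dihydropyrazine ring, bound to Pd6 through C3. Here is the step.

`[Pd+:6]<-1<-2([c:3]3cc4N([C@@H](CC)C(=Nc4cc3)S)C(=O)OC(C)=C)(<-[CH2:1]=[CH2:5]2)<-[P:2](C)(C)CCC[P:4]1(C)C>>[Pd+:6]<-1<-2<-3(<-[P:4](C)(C)CCC[P:2]1(C)C)[CH2:1][CH2:5][c:3]21[cH]3c2c(N=C(S)[C@@H](N2C(OC(=C)C)=O)CC)cc1`

The step is the shift of an aryl carbon from cationic palladium to a bound alkene. What else sits on the metal? The ligands on Pd6 at the start include bis(dimethylphosphino)propane. P2 and P4 share one chelate ring with Pd6. Ethene holds Pd6 side-on through C1 and C5. On the fused ring, one carbon carries an ethyl group and is a stereocentre. The next carbon carries a thiol group and a double bond to nitrogen. The other ring nitrogen carries a carbamate with an isopropenyl ester. The labelled atoms lie elsewhere. As drawn, C3-C5 forms, Pd6-C5 breaks, C1-C5 drops to a single bond, Pd6-C1 becomes a σ bond and Pd6-C3 loosens. The source of both energies and geometries is the neural network potential OrbMol v2.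

Now I turn to what the drawing leaves open. How are the ligands arranged on Pd6? On Pd6, C3 lies opposite P4 at the start and C1 opposite P2 at the end; forms with the ligands rearranged were left out. How does the alkene lie at the outset? The alkene starts near the plane of the other ligands, so no turn from an upright form is in the barrier. What is the charge? The system is a singly charged cation, computed without a counterion. Where does the aryl ring finish? The ring that moved stays on Pd6 at the end, side-on through C3 and its neighbour.

I take the new bond first. C3-C5 is 2.66 Å in the first minimum, 2.06 Å at the saddle and 1.52 Å in the second minimum. Next I follow the metal and its carbons. Pd6-C3 passes from 2.06 Å in the first minimum to 2.14 Å at the saddle. Pd6-C5 measures 2.32 Å at the saddle, against 2.35 Å in the first minimum and 2.73 Å in the second minimum. Pd6-C1 is 2.12 Å at the transition state and 2.07 Å in the second minimum. The angle C3-Pd6-C1 goes from 106° in the first minimum to 91° in the transition state. I check the old alkene pair. C1-C5 reads 1.42 Å in the transition structure, against 1.35 Å in the first minimum and 1.53 Å in the second minimum. Then I turn to the phosphorus atoms. Pd6-P4 measures 2.29 Å in the transition structure, against 2.38 Å in the first minimum and 2.23 Å in the second minimum. Pd6-P2 moves from 2.28 Å through 2.32 Å in the transition structure to 2.38 Å.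

OrbMol v2 approximates ωB97M-V/def2-TZVPD; a small network trained at this level on similar steps corrected the electronic energies. Now I come to the energies. Energies are gas-phase electronic energy, counted from the first minimum, unless said otherwise. I read a 7.1 kcal/mol barrier in electronic energy. The path began from a single initial conformer. I also get an activation barrier of 7.6 kcal/mol in free energy (298 K, one atmosphere, low modes treated after Grimme). Thermal terms come from the uncorrected potential. The end lies 23.6 kcal/mol below the start in electronic energy. The free energy of the step at 298 K comes to -23.0 kcal/mol. I note an activation barrier of 30.7 kcal/mol in electronic energy for the way back. Just this step of the cycle was computed.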